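Student: How close can somebody get to the barrier and the transition state of this ring closure from the drawn structures alone?

Tutor: Let us begin with what the forecaster could see, and what not. It had the reactant `C/[N:6]=C(\O)NC[C:1]#[CH:3]` and the product `[H]/[C-:3]=[C:1]1\CNC(O)=[N+:6]1C`, the list of bonds that change, and the method to be used. It had no energy, no length and no bond order from the calculation. The drawings already tell a good deal. N6 carries a methyl group and is doubly bonded to the carbon that bears the hydroxyl group. That carbon is linked through a nitrogen and a methylene group to C1. The new bond N6-C1 forms, so a ring closes. In the product drawing N6 carries a formal positive charge and C3 a formal negative one, and C3 has only a hydrogen on it.

From there the forecaster reasoned that nothing in the molecule could take up the new negative charge on C3. It reasoned that no proton moves in this step and that no surrounding medium would steady the separated charges. The product was therefore expected to lie high above the neutral reactant. The forecaster mistakenly thought that only the hydroxyl group could spread the positive charge a little, when in fact the ring NH on the same carbon also spreads it and is the stronger donor. It concluded that the transition state should look like the product, with the ring almost shut and the new bond already drawn in. The barrier, it argued, should come close to the cost of reaching the product plus an extra charge for bending the alkyne.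

Now to the calculation, beginning with geometry. The reacting atoms form a ring of five atoms at the saddle point, and the vibrational analysis there has a single imaginary frequency of 400i cm-1. The optimised structure shows N6-C1 measuring 1.82 Å at the transition state, against N6-C1 measuring 1.52 Å at the product end of the path. On this distance, the blind forecast of 2.00 Å for N6-C1 at the transition state was 0.18 Å too long.

To ask how far the bonding has come we need a convention: charges are IAO charges and bond orders are Wiberg bond orders in the IAO basis, at B3LYP-D3(BJ)/def2-SVP. The saddle point has a bond order of 0.48 for N6-C1 at the transition state and a bond order of 2.39 for C1-C3. Along with this goes a shift of charge on the attacking nitrogen, from N6 with a charge of -0.42 e at the reactant end of the path to N6 with a charge of -0.23 e at the transition state. N6-C1 has covered 57% of the way to its product bond order. The blind forecast that the transition state would be late does not hold: the saddle point is central.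

The energies remain, and they too need a convention: barriers are counted from the minimum at the reactant end of the path; unless something else is named they are given in electronic energy, in the gas phase, at ωB97M-V/def2-TZVP//B3LYP-D3(BJ)/def2-SVP. For the step from one minimum to the other the calculation finds a reaction energy in electronic energy between the minima at the two ends of the path at ωB97M-V/def2-TZVP//B3LYP-D3(BJ)/def2-SVP in the gas phase that comes to 27.2 kcal/mol. The climb to the saddle point comes out as a 32.0 kcal/mol barrier in electronic energy above the minimum at the reactant end of the path at ωB97M-V/def2-TZVP//B3LYP-D3(BJ)/def2-SVP in the gas phase. Set against that number, the blind forecast of 38.0 kcal/mol for the barrier in electronic energy above the minimum at the reactant end of the path at ωB97M-V/def2-TZVP//B3LYP-D3(BJ)/def2-SVP in the gas phase was 6.0 kcal/mol too high.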